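Which bonds are made and which are lost in `F[C:1][F:3].CC[C:9]#[C:2]c1cccc(Cl)c1>>CC[C:9]1=[C:2](c2cccc(Cl)c2)[C@:1]1(F)[F:3]`, and what stands at the reacting atoms on each side? The step drawn here, read from left to right, is an addition of a singlet carbene to an alkyne (a cyclopropene forms).

Two bonds have to be made, C1-C9 and C1-C2, and no bond breaks. C9-C2 is drawn as a triple bond on the left and as a double bond on the right. The left side holds two separate molecules. One is difluorocarbene, whose carbon C1 carries two fluorine atoms, F3 among them, and no third substituent. The other is an internal alkyne, with C9 and C2 as its two triply bonded carbons. An ethyl group sits on C9, and a benzene ring sits on C2. That benzene ring has a chlorine atom meta to its point of attachment, and it is the only ring on the left side. The right side holds one molecule, a cyclopropene. Its three-membered ring consists of C1, C2 and C9, and the ring's double bond joins C2 and C9. C1 is the saturated ring carbon, with four single bonds: two to its ring neighbours C2 and C9 and two to fluorine. Every atom of the two reactants stands in the product, and neither side carries a formal charge.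

One set of geometries, optimised at B3LYP-D3(BJ)/def2-SVP, serves both levels; electronic energies in the gas phase are used throughout; each reaction energy is taken between the separate, relaxed molecules of the two sides. This step's reaction energy reads -57.6 kcal/mol at B3LYP-D3(BJ)/def2-SVP and -50.8 kcal/mol at B3LYP-D3(BJ)/def2-TZVP; the shift is +6.8 kcal/mol. Over 239 counted steps of this class, the median shift is +8.1 kcal/mol, with eight of ten between +6.8 kcal/mol and +9.2 kcal/mol; among those counted, this step lies at the lower end of that span. On a further step of the class, its reaction energy at B3LYP-D3(BJ)/def2-SVP plus 8.1 kcal/mol stands for the one at B3LYP-D3(BJ)/def2-TZVP, usually to within 1.3 kcal/mol (how far that span reaches from its median); the margin is on the shift between the two levels alone, not on how accurate either level is. Worked on this step, -57.6 kcal/mol plus 8.1 kcal/mol makes -49.5 kcal/mol; at B3LYP-D3(BJ)/def2-TZVP the calculation gives -50.8 kcal/mol; the two values lie 1.3 kcal/mol apart, inside the margin.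

How often such an estimate holds was counted on some computed cases of the class; for further cases it may hold less often.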